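`CCC[CH2:4][OH:3].Fc1cc(F)cc([N:9]=[CH2:6])c1>>CCC[CH:4]=[O:3].Fc1cc(F)cc([NH:9][CH3:6])c1`

`CCC[CH2:4][OH:3].COC[N:9]=[CH2:6]>>CCC[CH:4]=[O:3].COC[NH:9][CH3:6]`

Each of the two reactions drawn here, read from left to right, is an uncatalysed transfer of two hydrogens from an alcohol to an imine.

Same in both, the 3,5-difluorophenyl member and the methoxymethyl member: the alcohol and the atoms that react. The alcohol is butanol, a straight four-carbon chain with the hydroxyl on its end carbon. That end carbon is C4, which carries H4, a second hydrogen and the propyl rest of the chain, and its oxygen O3 carries H3. The partner is an imine with a methylene end: C6 is double-bonded to N9. Two bonds form, H4-C6 and H3-N9, and two break, H4-C4 and O3-H3. C4-O3 rises to a double bond and C6-N9 drops to a single bond.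

The one changed group is what N9 carries besides C6. In the 3,5-difluorophenyl member, N9 is bonded directly to a benzene ring with fluorines on the two positions meta to that attachment. In the methoxymethyl member, N9 is bonded to a methylene carbon, which carries an oxygen, which in turn carries a methyl. Either way the group stands on N9, an atom that gains a bond. None of the group's own bonds forms or breaks.

The alcohol becomes butanal in each member, with C4 as the aldehyde carbon and O3 as its oxygen. The imine becomes a secondary amine: N9 holds the former H3, the changed group and C6, now a methyl carbon bearing the former H4.

Either member's barrier starts from the separated molecules; every barrier below is an electronic energy at B3LYP-D3(BJ)/def2-SVP; each structure is the one optimised in the gas phase, with the solvent model added by a single-point calculation; no lower barrier is named where the two lie within 1.0 kcal/mol.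

In the gas phase, the 3,5-difluorophenyl member has a barrier of 14.2 kcal/mol and the methoxymethyl member one of 17.0 kcal/mol, a gap of 2.8 kcal/mol with the 3,5-difluorophenyl member as the lower.

In a conductor-like polarizable continuum model of toluene the barrier is 15.3 kcal/mol for the 3,5-difluorophenyl member and 18.0 kcal/mol for the methoxymethyl member; between the two lies a gap of 2.7 kcal/mol, the 3,5-difluorophenyl member being the lower.

Going from the gas phase to the conductor-like model of toluene, the barrier of the 3,5-difluorophenyl member moves by +1.1 kcal/mol, that of the methoxymethyl member by +1.0 kcal/mol; with its sign, as the methoxymethyl member's barrier less the 3,5-difluorophenyl member's, the gap reads +2.8 kcal/mol and then +2.7 kcal/mol: a move of 0.1 kcal/mol.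

Over 192 counted pairs, made of 189 reactions of this class, by size, the median move is 0.8 kcal/mol for a barrier and 0.2 kcal/mol for a gap, and eight gaps of ten move by 0.4 kcal/mol or less; the order that is called in the gas phase, in 103 pairs, stands in the conductor-like model of toluene in 88, is turned round in none and is too close to call in 15; this pair is among those counted.

Should a further pair of this class come up, the gap in the conductor-like model of toluene is usually found within 0.4 kcal/mol of the gap in the gas phase; the barriers themselves move at least twice as far: 0.8 kcal/mol in the median against 0.2 kcal/mol; how true the continuum model is lies outside these numbers.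

Worked on this pair: a move of 0.1 kcal/mol, within the allowance of 0.4 kcal/mol; and the order stands: the lower barrier is the 3,5-difluorophenyl member's in the gas phase and in the conductor-like model of toluene.

How often such an estimate holds was counted on some computed cases of the class; for further cases it may hold less often.

Outside that comparison, on the same geometries, the more reliable ωB97M-V/def2-TZVP gives gas-phase barriers of 25.2 kcal/mol for the 3,5-difluorophenyl member and 27.9 kcal/mol for the methoxymethyl member.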